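Which groups sit on the reacting atoms in `CCC/[C:4](=[N:8]\CC)[N:2](C)[C:6](C)=O>>CCC/[C:4]([N:8](CC)[C:6](C)=O)=[N:2]\C`? On the left, N2 carries a methyl group and the acetyl group, whose carbonyl carbon is C6, while N8 carries an ethyl group and is doubly bonded to C4. C4 also bears a propyl chain. On the right, the acetyl group sits on N8 beside the ethyl group, and N2 keeps its methyl group and is doubly bonded to C4. The step drawn here, read from left to right, is a 1,3-shift of an acyl group between the two nitrogens of an amidine. As drawn, C6-N8 forms and C6-N2 breaks; N2-C4 rises to a double bond and C4-N8 drops to a single bond.

What could be said from the drawing alone? The forecaster reasoned that the two nitrogens would be electronically very similar. It expected the acyl group simply to exchange one nitrogen for the other. With the ethyl group beside the acyl group, the product should lie slightly above the reactant. The forecaster thought that the barrier would come from partial loss of amide and amidine conjugation as C6 pyramidalizes. The nucleophilic imine nitrogen should help against that cost.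

Before any number is trusted, what is the yardstick? The level is ωB97M-V/def2-TZVP//B3LYP-D3(BJ)/def2-SVP in the gas phase and the energies are given in electronic energy, unless something else is named; a barrier is counted from the reactant at its lowest located minimum. The calculation arrives at a barrier in electronic energy above the reactant at its lowest located minimum at ωB97M-V/def2-TZVP//B3LYP-D3(BJ)/def2-SVP in the gas phase that comes to 31.3 kcal/mol. As for the climb, the blind forecast of 30.0 kcal/mol for the barrier in electronic energy above the reactant at its lowest located minimum at ωB97M-V/def2-TZVP//B3LYP-D3(BJ)/def2-SVP in the gas phase was 1.3 kcal/mol too low, which counts as a hit.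

Is a bare electronic energy enough? Once zero-point energy is counted, the step shows a barrier in electronic energy with zero-point energy above the reactant at its lowest located minimum at ωB97M-V/def2-TZVP//B3LYP-D3(BJ)/def2-SVP in the gas phase that comes to 29.7 kcal/mol. The enthalpy of activation is the heat that must be taken up at constant pressure to bring the reactant to the transition state. For this step, the computed value is a barrier in enthalpy above the reactant at its lowest located minimum at ωB97M-V/def2-TZVP//B3LYP-D3(BJ)/def2-SVP in the gas phase that comes to 29.6 kcal/mol. What of free energy? Here the step has a barrier in free energy (harmonic, 1 atm) above the reactant at its lowest located minimum at ωB97M-V/def2-TZVP//B3LYP-D3(BJ)/def2-SVP in the gas phase that comes to 30.2 kcal/mol. How much hangs on the low modes? Their treatment after Grimme gives a barrier in free energy (low modes after Grimme, 1 atm) above the reactant at its lowest located minimum at ωB97M-V/def2-TZVP//B3LYP-D3(BJ)/def2-SVP in the gas phase that comes to 29.8 kcal/mol. And the standard state? The harmonic treatment now brings a barrier in free energy (harmonic, 1 M) above the reactant at its lowest located minimum at ωB97M-V/def2-TZVP//B3LYP-D3(BJ)/def2-SVP in the gas phase that comes to 30.2 kcal/mol. With the low modes after Grimme, the counterpart is a barrier in free energy (low modes after Grimme, 1 M) above the reactant at its lowest located minimum at ωB97M-V/def2-TZVP//B3LYP-D3(BJ)/def2-SVP in the gas phase that comes to 29.8 kcal/mol.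

From where has all this been counted? The path itself starts at a minimum of its own, and that zero yields a barrier in electronic energy above the minimum at the reactant end of the path at ωB97M-V/def2-TZVP//B3LYP-D3(BJ)/def2-SVP in the gas phase that comes to 30.2 kcal/mol.

Where does the step lead? The path ends with a reaction energy in electronic energy between the minima at the two ends of the path at ωB97M-V/def2-TZVP//B3LYP-D3(BJ)/def2-SVP in the gas phase that comes to 0.7 kcal/mol. The step shows a reaction energy in electronic energy between the minima at the two ends of the path at B3LYP-D3(BJ)/def2-SVP in the gas phase that comes to 0.6 kcal/mol. The calculation also has a reaction energy in electronic energy between the separate, relaxed molecules of the two sides at ωB97M-V/def2-TZVP//B3LYP-D3(BJ)/def2-SVP in the gas phase that comes to -0.3 kcal/mol. The blind forecast of 0.8 kcal/mol for the reaction energy in electronic energy between the separate, relaxed molecules of the two sides at ωB97M-V/def2-TZVP//B3LYP-D3(BJ)/def2-SVP in the gas phase was 1.1 kcal/mol too high, which counts as a hit.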